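`[Pd+:6](<-[OH:5][B-:1](O)([c:2]1ccc(cc1)F)O)(<-[P:4](C)(C)C)[c:3]1c(nccc1)Oc1ccc2c(c(ncn2)Nc2ccn(C)n2)c1>>[Pd:6](<-[OH:5][B:1](O)O)(<-[P:4](C)(C)C)([c:2]1ccc(cc1)F)[c:3]1c(nccc1)Oc1cc2c(ncnc2Nc2ccn(n2)C)cc1`. The bond Pd6-C2 is completed, and C2-B1 is lost. The neural network potential OrbMol v2 produced the energies and geometries. In the drawing of the start, Pd6 holds three groups: the pyridine carbon C3, the phosphorus P4 and the hydroxy oxygen O5. P4 belongs to trimethylphosphine. The pyridine ring of C3 carries an aryloxy link, on the carbon between C3 and the ring nitrogen, to a quinazoline, and that quinazoline bears an amino link to a methylpyrazole. B1 carries O5, two further hydroxy groups and a fluorophenyl ring through C2, with the fluorine opposite C2 on that ring. This ring is the group that moves from B1 to Pd6. In kind, the step is a transmetalation from a bound boronate. The start is drawn with a positive charge on Pd6 and a negative charge on B1; the end is drawn with neither, and O5 still links both atoms. Does C2 already reach Pd6 before the transfer? The drawing leaves it out, but C2 bridges B1 and Pd6 from the start. Which groups face each other across Pd6 during the transfer? At the transition state C2 stands opposite P4, and O5 opposite C3. At the start Pd6-C2 is 2.32 Å, at the saddle point 2.13 Å, at the end 2.04 Å. C2-B1 is 1.65 Å at the start and 2.03 Å in the transition state. The angle C3-Pd6-C2 is 104° at the start, 90° at the transition state and 83° at the end. At the transition state the angle C3-Pd6-O5 comes to 169°; it is 171° at the start and 173° at the end. The potential imitates ωB97M-V with def2-TZVPD. What happens to the oxygen side of B1 along the way? At the transition state B1-O5 comes to 1.45 Å; it is 1.52 Å at the start and 1.39 Å at the end. The total of the angles between the oxygens at B1 goes from 329° at the start to 344° at the saddle point and to 360° at the end. Gas-phase electronic energy is meant, counted from the starting minimum. The path from the start passes over a barrier of 12.5 kcal/mol. The barrier comes from a single initial conformer. The end lies 2.9 kcal/mol above the start, and from there this step has a return barrier of 9.6 kcal/mol. The remaining steps of the cycle were left out.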